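`CC(=O)N(C)c1ccc[c:9]([C:4](=O)[N:7]=[N+:1]=[N-:5])c1`

C9-N7 has to form, and C9-C4 and N7-N1 have to break; we write that across the top of the board as `CC(=O)N(C)c1ccc[c:9]([C:4](=O)[N:7]=[N+:1]=[N-:5])c1>>CC(=O)N(C)c1ccc[c:9]([N:7]=[C:4]=O)c1.[N:1]#[N:5]`. The step drawn here, read from left to right, is a Curtius rearrangement. Let us read the left side atom by atom. The ring carbon C9 carries C4, and C4 carries a carbonyl oxygen and N7. N7 is the head of a chain of three nitrogen atoms, N7, N1 and N5, drawn with a positive charge on N1 and a negative charge on N5. Elsewhere the ring carries a nitrogen with a methyl and an acetyl group, and that substituent is drawn alike on both sides. On the right side, `CC(=O)N(C)c1ccc[c:9]([N:7]=[C:4]=O)c1`, C9 is bonded directly to N7, and C4 stands between N7 and the oxygen. N1 and N5 have gone off as `[N:1]#[N:5]`, a separate molecule. So C9 trades C4 for N7 as its partner, and N7 gives up N1. C4-N7 is drawn single on the left and double on the right, and N1-N5 is drawn double on the left and triple on the right.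

All of this is drawing. Three things stay open: how high the path climbs, where along it the transition state stands, and how the three bonds are timed against each other. We fix our conventions now. Barriers are counted from the minimum at the reactant end of the path; unless something else is named they are given in electronic energy, in the gas phase, at B3LYP-D3(BJ)/def2-SVP. The bond orders are of Wiberg's kind, in the IAO basis.

We put our eyes on C9-N7, C9-C4 and N7-N1 and stay with these three labels along the path: 2% into the stretch of the path in which the bonds change, the electronic energy at B3LYP-D3(BJ)/def2-SVP in the gas phase stands at 17.3 kcal/mol above the minimum at the reactant end of the path; C9-N7 is 2.36 Å long (bond order 0.02), C9-C4 is 1.52 Å long (0.94), N7-N1 is 1.36 Å long (1.30).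

How high does the path take these atoms? The calculation gives a barrier of 40.9 kcal/mol in electronic energy above the minimum at the reactant end of the path at B3LYP-D3(BJ)/def2-SVP in the gas phase. Beside it stands a barrier of 31.7 kcal/mol in electronic energy above the minimum at the reactant end of the path at ωB97M-V/def2-TZVP//B3LYP-D3(BJ)/def2-SVP in the gas phase.

Where on the path does the transition state lie? The transition state comes at 23% of the stretch of the path in which the bonds change. Judged by how far the bond changes have come, the transition state is early.

We keep the three bond labels on the board. The path runs in one stage. Does N7-N1 change together with C9-N7 and C9-C4, or do they change one after the other? Along the path N7-N1 changes before C9-N7, and along the path N7-N1 changes before C9-C4. How does N7-N1 stand against C9-N7 and C9-C4 at the transition state? At the transition state, C9-N7 is less advanced than N7-N1, and at the transition state, C9-C4 is less advanced than N7-N1. Bond by bond, N7-N1 reaches half of its change at 17% of the stretch of the path in which the bonds change. For the bonds at C9, C9-N7 reaches half of its change at 45% of that stretch, and C9-C4 reaches half of its change at 45% of that stretch.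

We return to C9-N7, C9-C4 and N7-N1: 76% into the stretch of the path in which the bonds change, the electronic energy at B3LYP-D3(BJ)/def2-SVP in the gas phase stands at 16.0 kcal/mol below the minimum at the reactant end of the path; C9-N7 is 1.46 Å long (bond order 0.91), C9-C4 is 1.97 Å long (0.12), N7-N1 is 2.56 Å long (0.01). At 76% of that stretch the path is not yet at its end: the energy there lies 30.9 kcal/mol above the minimum at the product end of the path. The whole step has a reaction energy of -46.9 kcal/mol in electronic energy between the minima at the two ends of the path at B3LYP-D3(BJ)/def2-SVP in the gas phase. B3LYP-D3(BJ)/def2-SVP puts this step's reaction energy too high: on the same geometries ωB97M-V/def2-TZVP gives -54.7 kcal/mol.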